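`O=[C:6]1[CH2:4][C@@H:2](C2CC2)[CH2:3]1`

Take the ring carbons one at a time. C6 is the carbonyl carbon of a cyclobutanone, with its oxygen attached and a methylene carbon on each side, C4 and C3. C2 stands opposite C6 in the ring, is joined to both methylene carbons, and carries one hydrogen and a cyclopropyl group. Apart from the carbonyl oxygen, that cyclopropyl group is the one substituent on the four-membered ring.

The step as drawn is `O=[C:6]1[CH2:4][C@@H:2](C2CC2)[CH2:3]1>>O=[C:6]=[CH2:4].C1CC1[CH:2]=[CH2:3]`. One neutral molecule goes in and two neutral molecules come out. Reading the labels across the arrow, C4-C2 breaks and C3-C6 breaks. These are opposite sides of the ring, so the ring opens into two fragments of two ring carbons each. C4 stays on C6, and C4-C6 rises to a double bond. With the oxygen still on C6, that fragment is the ketene `C=C=O`. C3 stays on C2, and C2-C3 rises to a double bond. With the cyclopropyl group still on C2, that fragment is vinylcyclopropane, `C=CC1CC1`.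

No new connection appears anywhere: every bond in the products joins atoms that were already neighbours in the ring. No hydrogen changes its carbon, and the three-membered ring keeps all of its bonds. The two methylene carbons have the same neighbours, C6 and C2, so the labels C3 and C4 can be swapped and the same two products come out. Anyone who makes cyclobutanones from a ketene and an alkene will recognise this step as that addition run backward. How high is the barrier to this split?

No structure was relaxed in a solvent: each number there rests on single points at the gas-phase geometries and is set against the gas phase; energies are electronic, at B3LYP-D3(BJ)/def2-SVP, the barrier counted from the minimum at the reactant end of the path; 0.5 kcal/mol or less counts as about the same. The calculation gives this ring opening a barrier of 44.3 kcal/mol in the gas phase. In the conductor-like model acetonitrile lowers the barrier by 4.1 kcal/mol and toluene lowers it by 2.1 kcal/mol. In SMD acetonitrile lowers the barrier by 3.0 kcal/mol and toluene lowers it by 0.7 kcal/mol. The two continuum models part most for toluene: SMD gives a barrier 1.4 kcal/mol higher than the conductor-like model. By charge is meant the IAO charge. The labelled atoms as drawn are the four ring carbons, C6 the carbonyl carbon, C4 and C3 the methylene carbons and C2 the carbon bearing the cyclopropyl group; at them C4-C2 and C3-C6 break, while C4-C6 and C2-C3 each rise to a double bond. The labelled atoms bear about as much charge, whatever its sign, at the transition state as at the reactant end of the path. In every 100 steps computed alike whose labelled atoms bear about as much charge, signs aside, at the transition state, acetonitrile in the conductor-like model lowers the barrier in 51, raises it in 16 and leaves it about the same in 33: this step belongs to the 51 with the lower barrier; in SMD acetonitrile lowers this step's barrier.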